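`C/[CH:3]=[C:2](N)/[C:7](N)=[N:9]/N`

Four atoms carry every change in this step: C3, C2, C7 and N9, which at the saddle point make up a ring of four atoms. What has to be known before any energy is quoted? To begin with, what the drawn structures say. The reactant `C/[CH:3]=[C:2](N)/[C:7](N)=[N:9]/N` is an open chain. C3 bears a methyl group and is doubly bonded to C2. C2 bears an amino group and is singly bonded to C7. C7 bears an amino group as well and is doubly bonded to N9, which carries one further amino group. The product is `C[CH:3]1[N:9](N)[C:7](N)=[C:2]1N`. C3-N9 forms, so the chain closes on itself. C2-C3 drops to a single bond. C7-C2 rises to a double bond. C7-N9 drops to a single bond.

How high is the climb to that saddle point, and how much does the answer depend on the level at which it is asked? A number means nothing until its convention is fixed: the level is B3LYP-D3(BJ)/def2-SVP in the gas phase and the energies are given in electronic energy, unless something else is named; a barrier is counted from the minimum at the reactant end of the path. The saddle point and the minima on both sides were optimised there, and every other level is a single point on those geometries.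

What does leaving out the dispersion term do to the climb? The calculation gives a plain answer: going from B3LYP-D3(BJ)/def2-SVP to B3LYP/def2-SVP//B3LYP-D3(BJ)/def2-SVP, in electronic energy in the gas phase, moves the barrier, counted from the minimum at the reactant end of the path, by 0.3 kcal/mol, which counts as about the same. And what happens on changing to the third level? Here the calculation finds that going from B3LYP-D3(BJ)/def2-SVP to ωB97M-V/def2-TZVP//B3LYP-D3(BJ)/def2-SVP, in electronic energy in the gas phase, moves the barrier, counted from the minimum at the reactant end of the path, by 0.9 kcal/mol, which counts as about the same.

With the shifts known, which values stand behind them? Set side by side, with the saddle point and the minima on both sides kept as optimised at B3LYP-D3(BJ)/def2-SVP, the barrier in electronic energy above the minimum at the reactant end of the path in the gas phase comes to 46.4 kcal/mol at B3LYP-D3(BJ)/def2-SVP, 46.1 kcal/mol at B3LYP/def2-SVP and 47.2 kcal/mol at ωB97M-V/def2-TZVP.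

One question is left: where does the closed product lie relative to the open chain? At the geometry's own level the calculation gives a reaction energy in electronic energy between the minima at the two ends of the path at B3LYP-D3(BJ)/def2-SVP in the gas phase that comes to 30.4 kcal/mol. Next comes a reaction energy in electronic energy between the minima at the two ends of the path at B3LYP/def2-SVP//B3LYP-D3(BJ)/def2-SVP in the gas phase that comes to 30.1 kcal/mol. The third calculation yields a reaction energy in electronic energy between the minima at the two ends of the path at ωB97M-V/def2-TZVP//B3LYP-D3(BJ)/def2-SVP in the gas phase that comes to 27.4 kcal/mol.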